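Look first at what is drawn. The 3-pyridyl member is `C/[CH:9]=[N+:3](/C)[O-:7].C[C:4]#[C:2]c1cccnc1>>C[C@H:9]1[N:3](C)[O:7][C:2](c2cccnc2)=[C:4]1C`, and the acetoxymethyl member is the same reaction with the partner `C[C:4]#[C:2]COC(C)=O`. Two bonds form: C9-C4 and O7-C2. The product carries a five-membered ring. What sits on the reacting atoms? In both members, C4 carries a methyl group, C9 carries a methyl group and a hydrogen, and N3 carries a methyl group. The one change sits on C2, an atom that gains a bond. In one member a 3-pyridyl ring stands directly on C2; in the other an acetoxymethyl group does, with a methylene between C2 and the ester.

What would you expect from the structures alone? The forecaster reasoned that the filled orbital of the nitrone would push into the empty orbital of the alkyne. It thought a 3-pyridyl ring conjugated with the triple bond would lower that empty orbital and spread it out. It expected the ring to delocalize the partial radical or anionic character building up at C2. The acetoxymethyl alkyne was thought to be a poorer acceptor, with only a weak pull from the ester through the methylene. The forecaster concluded that the 3-pyridyl member would have the lower barrier, and it guessed a definite size for the gap.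

For the energies, the level is ωB97M-V/def2-TZVP//B3LYP-D3(BJ)/def2-SVP in the gas phase, the energies are given in electronic energy and a barrier is counted from the separated molecules, unless something else is named. The blind forecast that the 3-pyridyl member would have the lower barrier does not hold: the barrier in electronic energy above the separated molecules at ωB97M-V/def2-TZVP//B3LYP-D3(BJ)/def2-SVP in the gas phase for the 3-pyridyl member, 16.0 kcal/mol, is higher than that for the acetoxymethyl member, 14.4 kcal/mol. As for the size of the gap, the blind forecast of 2.5 kcal/mol for the gap by which the 3-pyridyl member would lie below the other, both barriers taken in electronic energy above the separated molecules at ωB97M-V/def2-TZVP//B3LYP-D3(BJ)/def2-SVP in the gas phase, came out 4.1 kcal/mol too large. Going from one member to the other, the barrier in electronic energy above the separated molecules at ωB97M-V/def2-TZVP//B3LYP-D3(BJ)/def2-SVP in the gas phase of the 3-pyridyl member lies 1.6 kcal/mol above that of the acetoxymethyl member.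

What do the two transition states look like? Charges are IAO charges and bond orders are Wiberg bond orders in the IAO basis, at B3LYP-D3(BJ)/def2-SVP. Ask about O7-C2, on the changed carbon, then C9-C4, and then the charges on the four reacting atoms: the two members are about the same in the share of its change in bond order that C9-C4 has made, the share of its change in bond order that O7-C2 has made, the charge on C9, the charge on O7, the charge on C4 and the charge on C2, all at the transition state. And the position of the saddle point on the path? The transition state is early in both members. Where does the step end? The reaction energy in electronic energy between the separate, relaxed molecules of the two sides at ωB97M-V/def2-TZVP//B3LYP-D3(BJ)/def2-SVP in the gas phase for the 3-pyridyl member, -46.2 kcal/mol, is higher than that for the acetoxymethyl member, -49.0 kcal/mol. One last pair of barriers: the barrier in electronic energy above the separated molecules at B3LYP-D3(BJ)/def2-SVP in the gas phase for the acetoxymethyl member, 8.8 kcal/mol, is lower than that for the 3-pyridyl member, 10.7 kcal/mol.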